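Two bonds have to change in `COC(=O)c1ccc([C:6](=[O:8])[SiH3:2])cc1>>COC(=O)c1ccc([C:6][O:8][SiH3:2])cc1`: Si2-O8 has to form and Si2-C6 has to break. As drawn, from left to right, this step is a 1,2-shift of silicon from carbon to oxygen in an acylsilane. The molecule on the left is a benzene ring with two substituents para to each other. One is a methyl ester group; the other is an acyl group whose carbonyl carbon is C6. Three partners surround C6 in this molecule: a ring carbon, O8 through a double bond, and Si2. O8 is terminal here, with C6 as its sole neighbour, and Si2 is a silyl silicon bearing three hydrogens. The molecule on the right has a chain of three reacting atoms on the ring, in the order C6, O8, Si2. Its oxygen stands between carbon and silicon as a siloxy oxygen. C6-O8 drops to a single bond. The carbon C6 now has two bonds, one to the ring carbon and one to O8, and it carries no hydrogen. Drawn neutral, with those two bonds alone, C6 is a carbene carbon, and the molecule on the right is an aryl siloxycarbene. A reaction energy is the difference between the reactant and the product, each at its lowest located minimum; both levels are run on one set of geometries, from B3LYP-D3(BJ)/def2-SVP; the comparison is of electronic energies in the gas phase. This step's reaction energy reads 25.8 kcal/mol at M06-2X/def2-TZVP and 26.6 kcal/mol at ωB97M-V/def2-TZVP, a shift of +0.8 kcal/mol. Among the 105 steps counted for this class, the median shift is +0.6 kcal/mol and eight of ten fall between +0.3 kcal/mol and +0.8 kcal/mol; this step, one of those counted, lies at the upper end of that span. For a further step of this class, the class's rule gives that step's reaction energy at ωB97M-V/def2-TZVP as the one at M06-2X/def2-TZVP plus 0.6 kcal/mol, with a margin of 0.3 kcal/mol, as far as that span reaches from the median; such a margin covers the move from one level to the other and says nothing of the error left at the second. For this step the rule yields 25.8 kcal/mol plus 0.6 kcal/mol, that is 26.4 kcal/mol; at ωB97M-V/def2-TZVP the calculation gives 26.6 kcal/mol; the difference, 0.2 kcal/mol, is inside the margin.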